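Begin at the reactant end of the path, before any bond has started to change. What do you have in front of you? One molecule, and the whole step as drawn is `O=[C:7]([CH:8]=[N+:3]=[N-:2])[CH2:6]C(F)(F)F>>[N:2]#[N:3].O=[C:7]=[CH:8][CH2:6]C(F)(F)F`. As drawn, from left to right, this step is a Wolff rearrangement.

Now take the reactant, `[N-:2]=[N+:3]=[CH:8][C:7](=O)[CH2:6]C(F)(F)F`, a diazo ketone, and read it along its chain. A carbon with three fluorines, the trifluoromethyl group, is bonded to the methylene carbon C6. C6 is bonded to the carbonyl carbon C7. C7 is bonded to C8, and C8 is bonded to N3, which in turn is bonded to N2. You see formal charges on the two nitrogens: plus on N3, minus on N2.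

What sits on the reacting atoms? C6 bears two hydrogens and the trifluoromethyl group. C7 bears the carbonyl oxygen. C8 bears one hydrogen and the two nitrogens of the diazo group. Keep your eye on C6 in particular: the trifluoromethyl group stands right there, on the carbon that changes its partner, and it is one atom away from the carbonyl carbon C7.

What do you find at the other end? Two molecules. One is `[N:2]#[N:3]`, dinitrogen, made of N2 and N3. The other is `O=[C:7]=[CH:8][CH2:6]C(F)(F)F`, a ketene. In the ketene, C7 has just two neighbours, the oxygen and C8. C8 bears its hydrogen and is now bonded to C6. C6 still bears its two hydrogens and the trifluoromethyl group.

Which bonds must change to get from one end to the other? Lay the two drawings side by side and go through them atom by atom. C6-C7 breaks. C6-C8 forms, a new bond, and the methylene carbon has thereby moved from C7 to the neighbouring C8, taking the trifluoromethyl group with it. C8-N3 breaks, and that sets the two nitrogens free as dinitrogen. C7-C8 rises to a double bond: you see it drawn single in the reactant and double in the ketene. N3-N2 is drawn double in the reactant and triple in dinitrogen. So you count one bond that forms, two that break and two that change their order, all in the same step.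

Counted from the minimum at the reactant end of the path, the energies are electronic, at B3LYP-D3(BJ)/def2-SVP in the gas phase; how far a bond has come is measured by the share made of its change in Wiberg bond order from end to end of the path. 47.7 kcal/mol is the barrier, -25.3 kcal/mol the reaction energy. The saddle point has C6-C8 at 2.18 Å (bond order 0.20), C6-C7 at 1.62 Å (bond order 0.76) and C8-N3 at 2.27 Å (bond order 0.17). On the mean the three forming and breaking bonds have come 43% of their way at the saddle point; the 90 steps of its class computed alike show a median of 40%, eight of ten between 39% and 41%: this step lies over the upper end of that span. Up to a reaction energy of -23.2 kcal/mol, their median, these steps make up the more downhill half, with saddle points at a median of 40%; the other half at 40%: in this class the two halves do not part clearly; this step is of the more downhill half. Its class beside two others computed alike, in the order of their median reaction energies; each gives that median and the median of how far the bonds have come at the saddle points: a 1,3-dipolar cycloaddition of a nitrile ylide to an alkene, 166 steps: -61.9 kcal/mol, 23%; this step's class, 90 steps: -23.2 kcal/mol, 40%; a 1,5-electrocyclisation of a vinyldiazo compound to a 3H-pyrazole, 58 steps: -2.4 kcal/mol, 41%. On the same geometries the more reliable ωB97M-V/def2-TZVP gives this step a barrier of 36.8 kcal/mol. For steps of this kind ωB97M-V/def2-TZVP puts the reaction energy about 10 kcal/mol lower than B3LYP-D3(BJ)/def2-SVP does, which would make it about -35 kcal/mol for this step. At ωB97M-V/def2-TZVP the median reaction energy for this step's class would be about -33 kcal/mol in place of -23.2 kcal/mol. At ωB97M-V/def2-TZVP the median reaction energy for the 1,3-dipolar cycloaddition of a nitrile ylide to an alkene would be about -70 kcal/mol in place of -61.9 kcal/mol. At ωB97M-V/def2-TZVP the median reaction energy for the 1,5-electrocyclisation of a vinyldiazo compound to a 3H-pyrazole would be about -9 kcal/mol in place of -2.4 kcal/mol.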